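Notes to self on `C[C:8](C[CH:1](O)[CH:6]=[CH2:5])=[O:7]>>C[C:8]1([OH:7])C[CH:1]1O.[CH:5]#[CH:6]`. Start with what the drawing shows. C8 is the ketone carbon: it carries a methyl group, the carbonyl oxygen O7 and a methylene group. That methylene links C8 to C1. C1 is the carbinol carbon, bearing a hydroxyl group and the vinyl group, whose inner carbon is C6 and whose terminal carbon is C5. H5 is one of the hydrogens on C5.

Now the bookkeeping from `[CH2:5]=[CH:6][CH:1](O)C[C:8](C)=[O:7]` to the products `C[C:8]1([OH:7])C[CH:1]1O` and `[CH:5]#[CH:6]`. C1-C8 forms, and with the methylene already bridging these two carbons a three-membered carbon ring closes. O7-H5 forms, giving the second hydroxyl group of the product. C1-C6 breaks, which cuts the vinyl unit off the skeleton. C5-H5 breaks, so the two-carbon fragment leaves as ethyne. C8-O7 drops to a single bond, and C5-C6 rises to a triple bond. Two bonds made, two bonds lost. At the saddle point the reacting atoms form a ring of six atoms: C1, C6, C5, H5, O7 and C8.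

The saddle point and the minima on both sides of it were optimised at B3LYP-D3(BJ)/def2-SVP in the gas phase; the remaining levels are single points on those geometries. Convention for the energies: what follows is electronic energy at B3LYP-D3(BJ)/def2-SVP in the gas phase wherever nothing else is named, with each barrier counted from the minimum at the reactant end of the path.

Questions I want answered. How high is the barrier for this step? How much does that number move when the level changes? What does the dispersion term do to it?

Shifts come ahead of the absolute numbers. For the dispersion term the calculation gives this result: at B3LYP-D3(BJ)/def2-SVP, in electronic energy, the D3(BJ) dispersion term moves the barrier, counted from the minimum at the reactant end of the path, by 0.6 kcal/mol, which counts as about the same. Next the change of level on the same geometries. According to the calculation, going from B3LYP-D3(BJ)/def2-SVP to M06-2X/def2-TZVP//B3LYP-D3(BJ)/def2-SVP, in electronic energy in the gas phase, moves the barrier, counted from the minimum at the reactant end of the path, by 0.4 kcal/mol, which counts as about the same. For the remaining level the calculation finds that going from B3LYP-D3(BJ)/def2-SVP to ωB97M-V/def2-TZVP//B3LYP-D3(BJ)/def2-SVP, in electronic energy in the gas phase, raises the barrier, counted from the minimum at the reactant end of the path, by 3.5 kcal/mol.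

Now the barriers themselves, levels in the same order. The calculation gives the following: on the geometries optimised at B3LYP-D3(BJ)/def2-SVP, the saddle point's and those of the minima on both sides, the barrier in electronic energy above the minimum at the reactant end of the path in the gas phase comes to 98.5 kcal/mol at B3LYP-D3(BJ)/def2-SVP, 99.1 kcal/mol at B3LYP/def2-SVP, 99.0 kcal/mol at M06-2X/def2-TZVP and 102.0 kcal/mol at ωB97M-V/def2-TZVP.

Reaction energies get their own paragraph. How does the product pair sit relative to the reactant end? At the geometry's own level the calculation gives a reaction energy of 60.3 kcal/mol in electronic energy between the minima at the two ends of the path at B3LYP-D3(BJ)/def2-SVP in the gas phase. With the dispersion term left out it gives a reaction energy of 58.9 kcal/mol in electronic energy between the minima at the two ends of the path at B3LYP/def2-SVP//B3LYP-D3(BJ)/def2-SVP in the gas phase. Then the calculation yields a reaction energy of 51.1 kcal/mol in electronic energy between the minima at the two ends of the path at M06-2X/def2-TZVP//B3LYP-D3(BJ)/def2-SVP in the gas phase. The final entry from the calculation is a reaction energy of 55.1 kcal/mol in electronic energy between the minima at the two ends of the path at ωB97M-V/def2-TZVP//B3LYP-D3(BJ)/def2-SVP in the gas phase.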